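`C=C[C:1]#[N+:6][O-:5].C/[CH:9]=[CH:8]/C=O>>C=C[C:1]1=[N:6][O:5][C@@H:8](C=O)[C@@H:9]1C`

`Fc1ccc([C:1]#[N+:6][O-:5])cc1.C/[CH:9]=[CH:8]/C=O>>C[C@@H:9]1[C:1](c2ccc(F)cc2)=[N:6][O:5][C@H:8]1C=O`

Read from left to right, both reactions drawn here are of one class: each is a 1,3-dipolar cycloaddition of a nitrile oxide to an alkene.

The vinyl member and the 4-fluorophenyl member share one alkene partner, a four-carbon aldehyde whose double bond C9-C8 carries a methyl group on C9 and the aldehyde group on C8, the two drawn trans across that bond. They also share the reacting unit of the nitrile oxide: C1 is triply bonded to N6, N6 bears the formal positive charge and is joined to O5, and O5 bears the formal negative charge. In each reaction two new bonds form, C1-C9 and O5-C8. No pair of atoms bonded in the reactants comes apart: C1-N6 drops from a triple to a double bond, and C9-C8 drops to a single bond. The one group that is changed sits directly on C1, an atom that takes on a new bond. In the vinyl member it is a vinyl group, a two-carbon unit with a double bond of its own that stays out of the bond changes as drawn. In the 4-fluorophenyl member it is a benzene ring joined to C1, with fluorine on the ring carbon opposite that junction. Each product is a neutral five-membered ring of C1, N6, O5, C8 and C9, with a double bond between C1 and N6. The changed group stays on C1, the methyl group on C9 and the aldehyde group on C8.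

A barrier means, for both members, the height above the separated molecules; no lower barrier is named where the two lie within 1.0 kcal/mol; the level B3LYP-D3(BJ)/def2-SVP and the gas phase apply to every barrier here; each structure is optimised at B3LYP-D3(BJ)/def2-SVP, and the harmonic frequencies are computed on it at the same level; the free energies are for 298.15 K, each molecule taken as an ideal gas at 1 atm; the free energy, unlike the electronic energy, counts that two separate molecules give up free motion to reach one saddle point.

For the vinyl member the barrier in electronic energy is 9.0 kcal/mol, for the 4-fluorophenyl member it is 8.1 kcal/mol, a gap of 0.9 kcal/mol: too close to call.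

The barriers in free energy are 22.5 kcal/mol for the vinyl member and 21.4 kcal/mol for the 4-fluorophenyl member: the two lie 1.1 kcal/mol apart, and the 4-fluorophenyl member has the lower barrier.

Going from electronic energy to free energy, the barrier of the vinyl member moves by +13.5 kcal/mol, that of the 4-fluorophenyl member by +13.3 kcal/mol: the gap (the 4-fluorophenyl member's barrier less the vinyl member's) goes from -0.9 kcal/mol to -1.1 kcal/mol and so moves by 0.2 kcal/mol.

Over 781 counted pairs, made of 884 reactions of this class, barriers move by 13.0 kcal/mol in the median, gaps by 0.4 kcal/mol, each taken without its sign; in eight of ten pairs the gap moves by 0.8 kcal/mol at most; among the 445 pairs with a called gap in electronic energy the order is the same in free energy for 367, the other way round for none and too close to call for 78; the count takes in this pair too.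

Turning to a further pair of the class, the gap in electronic energy stands for the gap in free energy, give or take 0.8 kcal/mol in eight cases of ten; against a gap's 0.4 kcal/mol, a barrier's own median move is 13.0 kcal/mol: twice as much or more; none of these numbers says how accurate the harmonic treatment is.

With 0.2 kcal/mol, the move of this pair's gap lies within the allowance of 0.8 kcal/mol; in electronic energy the two are too close to call; in free energy the 4-fluorophenyl member has the lower barrier.

How often such an estimate holds was counted on some computed cases of the class; for further cases it may hold less often.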